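What the forecaster could see: the structures, the list of bonds that change, the level and the medium. What it could not see: any number from the calculation. My notes start where it started, with the reaction as drawn: `[H]/[C-:2]=[O+:5]\[H].C=C(N[CH3:6])N(C)C>>C=C(N[CH2:6][CH2:2][OH:5])N(C)C`. Partner A is `[H]/[C-:2]=[O+:5]\[H]`, which bears C2 and O5, and partner B is `C=C(N[CH3:6])N(C)C`, which bears C6 and H6.

Reading the drawing first. C6 is the carbon of the methyl group on the secondary nitrogen of partner B, and H6 is one of its hydrogens. That nitrogen sits on a carbon that also carries a dimethylamino group and a terminal methylene. C2 carries one hydrogen and is joined to O5, which carries the other. Comparing both sides of the arrow: C2-H6 forms, C2-C6 forms and C6-H6 breaks. C2-O5 drops to a single bond, and O5 ends as a hydroxyl group. C2 ends as a methylene between C6 and O5. The three bonds that form and break tie C2, H6 and C6 into a ring of three atoms at the transition state, and C2-O5 lies outside that ring.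

Now the forecaster's line of thought. The forecaster pictured one motion in which C2 would take H6 as a hydride and bond to C6. It reasoned that the nitrogen on C6 would make the methyl hydrogens hydridic. It thought that the lone pair of that nitrogen would push electron density into the breaking bond, and that the hydride transfer would be reasonable. The forecaster judged the carbon-carbon bond to be the harder half. It reasoned that C6 would turn nucleophilic only when H6 had largely left, a mistaken premise, since losing a hydride would make C6 electrophilic instead. The tight triangle should also force awkward angles. The forecaster mistook C2, the carbene carbon of hydroxymethylene, for a carbonyl carbon, and thought that a one-step insertion of a carbonyl carbon would be costly. For the geometry, the forecaster expected the hydride to move before C6 could bond. H6 should therefore stand roughly midway, a little nearer to C2 than to C6. The forecaster concluded that the transition state would be central.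

On to the calculation. Energies are given in electronic energy at M06-2X/def2-TZVP//B3LYP-D3(BJ)/def2-SVP in the gas phase, unless something else is named, and a barrier is counted from the separated molecules.

Start with the frontier orbitals of the separated partners. Partner B brings the HOMO of partner B at -5.2 eV at B3LYP-D3(BJ)/def2-SVP, and partner A brings the LUMO of partner A at -1.5 eV at B3LYP-D3(BJ)/def2-SVP. The gap from the HOMO of partner B to the LUMO of partner A at B3LYP-D3(BJ)/def2-SVP, 3.7 eV, is smaller than the gap from the HOMO of partner A to the LUMO of partner B at B3LYP-D3(BJ)/def2-SVP, 7.1 eV.

Next, the price of getting the two molecules into shape. Partner A needs 2.2 kcal/mol of electronic energy to distort partner A into its transition-state shape at B3LYP-D3(BJ)/def2-SVP in the gas phase. Partner B needs 20.9 kcal/mol of electronic energy to distort partner B into its transition-state shape at B3LYP-D3(BJ)/def2-SVP in the gas phase. Against that stands an electronic interaction energy of -22.4 kcal/mol between the two distorted partners at the transition state at B3LYP-D3(BJ)/def2-SVP in the gas phase.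

Now the climb itself. The calculation gives an 8.1 kcal/mol barrier in electronic energy above the separated molecules at M06-2X/def2-TZVP//B3LYP-D3(BJ)/def2-SVP in the gas phase. The blind forecast of 45.0 kcal/mol for the barrier in electronic energy above the separated molecules at M06-2X/def2-TZVP//B3LYP-D3(BJ)/def2-SVP in the gas phase was 36.9 kcal/mol too high.

Motion across the saddle point comes with a single imaginary frequency of 1137i cm-1. Which bonds carry that motion? Of the stretching of the three forming and breaking bonds in the imaginary mode, C6-H6 makes up 76%; of the stretching of the three forming and breaking bonds in the imaginary mode, C2-H6 makes up 24%. Of the stretching of the three forming and breaking bonds in the imaginary mode, C2-C6 makes up 0%.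

Then the geometry of the optimised structure, bond by bond. For the bond from H6 to C2, the reference is C2-H6 measuring 1.10 Å at the product end of the path, set beside C2-H6 measuring 1.25 Å at the transition state. The forecast of 1.35 Å for C2-H6 was 0.10 Å too long, which counts as a hit. For the bond that H6 leaves, the reference is C6-H6 measuring 1.11 Å at the reactant end of the path, set beside C6-H6 measuring 1.41 Å at the transition state. The forecast of 1.40 Å for C6-H6 was 0.01 Å too short, which counts as a hit. The carbon-carbon contact stands at C2-C6 measuring 2.36 Å, with C2-C6 measuring 1.53 Å at the product end of the path as its reference.

Last topic: electrons. By bond order is meant the Wiberg bond order in the IAO basis, by charge the IAO charge, at B3LYP-D3(BJ)/def2-SVP. The saddle point carries a bond order of 0.59 for C2-H6 at the transition state, a bond order of 0.45 for C2-C6 and a bond order of 0.35 for C6-H6. The carbon-oxygen bond stands at a bond order of 1.22 for C2-O5. Charge moves between the molecules in this step: partner B has given up 0.19 e of charge at the transition state, and partner A has taken up 0.19 e of charge at the transition state. The atom that receives both new bonds starts from C2 with a charge of -0.13 e at the reactant end of the path and reaches C2 with a charge of -0.19 e at the transition state.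

How far has each bond come? C2-H6 has made 62% of its change in bond order, C6-H6 has made 63% of its change in bond order, and C2-C6 has made 46% of its change in bond order. The three forming and breaking bonds have made 57% of their change in bond order on average, with a synchronicity of 0.90 at the transition state. Along the path the bonds change in one stage. As for where the saddle point sits on the path, the blind forecast that the transition state would be central holds: the transition state is central.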